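In `COC(=O)[N-:7]/[N+:4](C)=[N:2]/C.C[C:3]#[C:1]Br>>COC(=O)[N:7]1[N:4](C)[N:2](C)[C:3](C)=[C:1]1Br` the bonds to be made are N2-C3 and N7-C1, and nothing is cut outright: no atom or group leaves either reactant. The remaining changes concern bond multiplicity: N2-N4 drops to a single bond and C3-C1 drops to a double bond. N4-N7 is drawn as a single bond on both sides of the arrow. Reading the nitrogen component from one end, N7 carries the ester group and a formal negative charge, N4 carries a methyl group and a formal positive charge, and N2 carries a methyl group and is doubly bonded to N4. The chain N7, N4, N2 is therefore neutral overall; its two ends are N7 and N2, and these are the atoms that take the new bonds. The other reactant is an alkyne with a methyl group on C3 and a bromine atom on C1, and its triple bond C3-C1 supplies the two carbon ends. The labels fix the pairing: N2, the nitrogen end with the methyl group, bonds to C3, the carbon with the methyl group, and N7, the end with the ester group, bonds to C1, the carbon with the bromine atom. Each new bond links one end of the chain to one end of the triple bond, so a ring closes through N7, N4, N2, C3 and C1. At the transition state the reacting atoms form a ring of five atoms, and N2-C3 and N7-C1 form in the same step. In the product every ring atom is uncharged as drawn: N7 has the ester group, N4 and N2 each have a methyl group, C3 has a methyl group and C1 has the bromine atom. The formal charges of N7 and N4 have disappeared, three nitrogens stand in an unbroken row, and the sole multiple bond in the ring is C3-C1.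

No structure was relaxed in a solvent: each number there rests on single points at the gas-phase geometries and is set against the gas phase; energies are electronic, at B3LYP-D3(BJ)/def2-SVP, the barrier counted from the complex of the two partners; 0.5 kcal/mol or less counts as about the same. The calculation finds a barrier of 17.3 kcal/mol in the gas phase for this step. Acetonitrile raises the barrier by 1.0 kcal/mol in the conductor-like model and raises it by 0.3 kcal/mol in SMD: the second counts as about the same as in the gas phase. Toluene raises the barrier by 0.5 kcal/mol in the conductor-like model and lowers it by 0.2 kcal/mol in SMD: both count as about the same as in the gas phase. Acetonitrile and toluene leave the barrier about where the other does, 0.5 kcal/mol apart, both in the conductor-like model. The charges are IAO charges. The labelled atoms are N7, N4 and N2 of the nitrogen chain and C3 and C1 of the alkyne; N2-C3 and N7-C1 form at them, N2-N4 drops to a single bond and C3-C1 drops to a double bond. The labelled atoms bear 0.22 e less charge, whatever its sign, at the transition state than at the reactant end of the path. Of every 100 steps computed alike whose labelled atoms bear over 0.10 e less charge, signs aside, at the transition state, acetonitrile in the conductor-like model lowers the barrier in 31, leaves it about the same in 35 and raises it in 34: this step is one of the 34 with the higher barrier; in SMD acetonitrile leaves this step's barrier about the same.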